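`C[N+:9](C)([O-:2])[CH2:6]/[CH:8]=[CH:5]/CC#N`

I start with what is drawn. N9 carries two methyl groups and a formal plus charge. O2 sits on N9 with a formal minus charge. N9 also holds C6, a methylene end. C6 is joined to C8, and C8 is double-bonded to C5. C5 carries a hydrogen and a chain of one methylene with a cyano group at its end.

I write the step down: `C[N+:9](C)([O-:2])[CH2:6]/[CH:8]=[CH:5]/CC#N>>C[N:9](C)[O:2][C@@H:5](CC#N)[CH:8]=[CH2:6]`.

The step drawn here, read from left to right, is a [2,3]-Meisenheimer rearrangement of an allylic amine oxide.

I read the changes off the two sides. C5-O2 forms. C6-N9 breaks. C8-C6 rises to a double bond. C5-C8 drops to a single bond. N9 ends neutral, and O2 ends between N9 and C5.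

What would one expect from these structures alone? The forecaster reasoned that the positive charge on N9 should weaken C6-N9. It expected a willing leaving end on that side. The forecaster reasoned that the cyano chain should slightly help the oxygen add at C5.

Then the energy of the whole step. The forecaster argued that the step would trade a charge-separated unit for a neutral carbon-oxygen bond. It thought that the loss of charge separation should pay strongly. It expected the move of the alkene from internal to terminal to be a small penalty. It expected a clearly downhill step.

Now I need numbers. I fix the terms of the count. The level is ωB97M-V/def2-TZVP//B3LYP-D3(BJ)/def2-SVP in the gas phase, the energies are given in electronic energy and a barrier is counted from the reactant at its lowest located minimum, unless something else is named.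

How high does the saddle point stand? The calculation gives a barrier of 19.8 kcal/mol at ωB97M-V/def2-TZVP//B3LYP-D3(BJ)/def2-SVP in the gas phase, in electronic energy, above the reactant at its lowest located minimum. The blind forecast of 21.0 kcal/mol for the barrier in electronic energy above the reactant at its lowest located minimum at ωB97M-V/def2-TZVP//B3LYP-D3(BJ)/def2-SVP in the gas phase proved 1.2 kcal/mol too high, which counts as a hit.

Next question: from where do I count? I have two starting points here: the reactant at its lowest located minimum, and the minimum at the reactant end of the path. From the second, the climb comes out as a barrier of 18.0 kcal/mol at ωB97M-V/def2-TZVP//B3LYP-D3(BJ)/def2-SVP in the gas phase, in electronic energy, above the minimum at the reactant end of the path.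

I turn to the level of theory. Keeping the structures of the saddle point and of the minima on both sides as B3LYP-D3(BJ)/def2-SVP gave them, the barrier in electronic energy above the reactant at its lowest located minimum in the gas phase is 9.6 kcal/mol at B3LYP-D3(BJ)/def2-SVP, 20.8 kcal/mol at M06-2X/6-311+G(d,p), 19.2 kcal/mol at M06-2X/6-31G(d), 21.5 kcal/mol at M06-2X/def2-TZVP and 19.8 kcal/mol at ωB97M-V/def2-TZVP.

I take each shift from the geometry's own level, one at a time. Going from B3LYP-D3(BJ)/def2-SVP to M06-2X/6-31G(d)//B3LYP-D3(BJ)/def2-SVP, in electronic energy in the gas phase, raises the barrier, counted from the reactant at its lowest located minimum, by 9.6 kcal/mol. The next one uses another basis set. Going from B3LYP-D3(BJ)/def2-SVP to M06-2X/6-311+G(d,p)//B3LYP-D3(BJ)/def2-SVP, in electronic energy in the gas phase, raises the barrier, counted from the reactant at its lowest located minimum, by 11.2 kcal/mol. One more remains. Going from B3LYP-D3(BJ)/def2-SVP to M06-2X/def2-TZVP//B3LYP-D3(BJ)/def2-SVP, in electronic energy in the gas phase, raises the barrier, counted from the reactant at its lowest located minimum, by 11.9 kcal/mol.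

Last question: where does the step lead? The path closes with a -14.9 kcal/mol reaction energy at ωB97M-V/def2-TZVP//B3LYP-D3(BJ)/def2-SVP in the gas phase, in electronic energy, between the minima at the two ends of the path. I also have a -17.6 kcal/mol reaction energy at B3LYP-D3(BJ)/def2-SVP in the gas phase, in electronic energy, between the minima at the two ends of the path. The step ends with a -14.0 kcal/mol reaction energy at ωB97M-V/def2-TZVP//B3LYP-D3(BJ)/def2-SVP in the gas phase, in electronic energy, between the reactant and the product, each at its lowest located minimum. The blind forecast of -26.0 kcal/mol for the reaction energy in electronic energy between the reactant and the product, each at its lowest located minimum at ωB97M-V/def2-TZVP//B3LYP-D3(BJ)/def2-SVP in the gas phase proved 12.0 kcal/mol too low.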